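`C[C:7]1=[C:9](Oc2ccccc2)[CH2:5]O[CH2:8]1>>C[c:7]1[c:9](Oc2ccccc2)[cH:5]o[cH:8]1.[H][H]`

`C[Si](C)(C)O[C:9]1=[C:7](C)[CH2:8]O[CH2:5]1>>C[Si](C)(C)O[c:9]1[c:7](C)[cH:8]o[cH:5]1.[H][H]`

The pair shown is made of two reactions of a single class: each time, from left to right as drawn, a loss of dihydrogen from a five-membered ring (a 1,4-elimination across the ring).

In the phenoxy member and in the trimethylsiloxy member alike, the left-hand side is one molecule: a ring of four carbon atoms and one oxygen atom, in which C5 and C8 are the two carbons bonded to that oxygen and each bears two hydrogens, with a double bond between C7 and C9 and a methyl group on C7. The right-hand side of each is two molecules: dihydrogen and a five-membered ring in which C5 and C8 each bear one hydrogen. H5-H8 forms, a new bond between a hydrogen from C5 and a hydrogen from C8. H5-C5 breaks, and C8-H8 breaks. In the ring, C5-C9 rises to a double bond, C7-C8 rises to a double bond, and C9-C7 drops to a single bond. The one group that is changed is bonded to C9 through an oxygen atom: that oxygen carries a phenyl ring in the phenoxy member, and a silicon atom with three methyl groups in the trimethylsiloxy member. The group stands on C9 on both sides. C9 is itself an atom with changing ring bonds, and it is next to C5, the carbon that bears H5. C8, which bears H8, lies further off, with C7 between it and C9.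

Both reaction energies are defined alike: the difference between the separate, relaxed molecules of the two sides, with the left-hand side subtracted; the four reaction energies are computed at B3LYP-D3(BJ)/def2-SVP for the gas phase; reactants and products keep the structures optimised at B3LYP-D3(BJ)/def2-SVP, where their harmonic frequencies are computed as well; lower means more negative or less positive, and a lower member is named only where the two differ by more than 1.0 kcal/mol; in the free energies the temperature is 298.15 K and each molecule is an ideal gas at 1 atm; where one molecule becomes two, vibration is traded for the free motion of a further molecule, and the entropy so gained puts the reaction energy in free energy below the electronic one.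

In electronic energy the reaction energy of the phenoxy member is 15.5 kcal/mol and that of the trimethylsiloxy member 16.6 kcal/mol, so that the phenoxy member lies 1.1 kcal/mol lower.

The reaction energies in free energy are 1.5 kcal/mol (the phenoxy member) and 1.8 kcal/mol (the trimethylsiloxy member): too close to call, the difference being 0.3 kcal/mol.

The trimethylsiloxy member's reaction energy less the phenoxy member's equals the energy of an exchange on paper, in which the trimethylsiloxy member's reaction runs forwards and the phenoxy member's backwards.

From electronic energy to free energy, -14.0 kcal/mol is the shift of the phenoxy member's reaction energy and -14.8 kcal/mol that of the trimethylsiloxy member's; with its sign, the difference is +1.1 kcal/mol before and +0.3 kcal/mol after the change, 0.8 kcal/mol apart.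

Within the class (247 counted pairs from 215 reactions), by size, reaction energies shift by 14.7 kcal/mol in the median and differences change by 0.2 kcal/mol; eight in ten differences change by no more than 0.4 kcal/mol; of 97 pairs with a lower member in electronic energy, that member is still the lower in free energy in 79, the other one in none, and the call is too close in 18; the pairs counted for the class include this pair.

If a pair is a new one of this class, take the difference in free energy to be its value in electronic energy: within 0.4 kcal/mol of that value eight times out of ten; the ranking is kept in 79 of 97 ranked pairs; for a single reaction energy the median shift is 14.7 kcal/mol: at least twice a difference's 0.2 kcal/mol; agreement between the two settings is counted; the accuracy of the harmonic treatment is a separate matter.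

This pair: a change of 0.8 kcal/mol in the difference, outside the 0.4 kcal/mol that covers eight pairs in ten; and a ranking is possible in electronic energy (the phenoxy member lower) but not in free energy.

How often such an estimate holds was counted on some computed cases of the class; for further cases it may hold less often.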